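`C[C:9](C)=[O+:6][O-:2].Fc1cccc(C[OH:4])c1>>C[C:9](C)([O:6][OH:2])[O:4]Cc1cccc(F)c1`

`C[C:9](C)=[O+:6][O-:2].FC(F)C[OH:4]>>C[C:9](C)([O:6][OH:2])[O:4]CC(F)F`

The pair shown is made of two reactions of a single class: from left to right as drawn, an addition of the O-H bond of a single water or alcohol molecule across a carbonyl oxide, computed in the gas phase each time.

One swap separates the two drawings: the 3-fluorophenyl member has a 3-fluorophenyl ring on the alcohol's methylene carbon, and the difluoromethyl member has a difluoromethyl group on that carbon. Now the left-hand side, same layout in both: two separate molecules. One is the carbonyl oxide, where C9 carries two methyl groups and is doubly bonded to O6, which has a formal plus charge; O6 is bonded to O2, which has a formal minus charge. The other is the alcohol, with H4 on O4. The right-hand side is a single neutral molecule, with O4 and O6 both on C9 and the former H4 on O2. Bond changes, told once for both members: C9-O4 and O2-H4 form, O4-H4 breaks, and C9-O6 drops to a single bond. The changed group is on none of these atoms. On both sides it hangs on the methylene carbon bonded to O4, so it stands one carbon away from O4. Note for later: in the difluoromethyl group both fluorines share the carbon bonded to that methylene carbon, while in the ring the one fluorine is two ring positions round from the carbon bonded to it.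

The level B3LYP-D3(BJ)/def2-SVP and the gas phase are common to the four reaction energies; right-hand side less left-hand side, taken between the separate, relaxed molecules of the two sides: that is either member's reaction energy; which member has the lower, that is the more negative, reaction energy is said only for differences above 1.0 kcal/mol; the same structures, optimised at B3LYP-D3(BJ)/def2-SVP, are used for both kinds of energy, and the harmonic frequencies come from that level; free energy is meant at 298.15 K, with each molecule as an ideal gas at 1 atm; two molecules end as one in both reactions: translation and rotation are given up for vibration, a loss of entropy that the free energy counts and the electronic energy does not.

In electronic energy the 3-fluorophenyl member shows a reaction energy of -44.0 kcal/mol, the difluoromethyl member one of -41.1 kcal/mol, so that the 3-fluorophenyl member lies 2.9 kcal/mol lower.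

The 3-fluorophenyl member's reaction energy in free energy amounts to -28.6 kcal/mol, the difluoromethyl member's to -26.0 kcal/mol: a difference of 2.6 kcal/mol, and the 3-fluorophenyl member lies lower.

The difference, the difluoromethyl member's reaction energy less the 3-fluorophenyl member's, is itself a reaction energy: that of a formal exchange, the difluoromethyl member's reaction run forwards and the 3-fluorophenyl member's run backwards.

On going from electronic energy to free energy the reaction energy of the 3-fluorophenyl member shifts by +15.4 kcal/mol, the one of the difluoromethyl member by +15.1 kcal/mol: the difference goes from +2.9 kcal/mol to +2.6 kcal/mol, a change of 0.3 kcal/mol.

For this class the count runs over 132 pairs, which draw on 95 reactions: one reaction energy shifts by 15.4 kcal/mol and a pair's difference by 0.7 kcal/mol (median sizes); in eight pairs out of ten the difference changes by 1.6 kcal/mol at most; ranking is possible in electronic energy for 87 pairs: in free energy the ranking comes out the same in 79, opposite in 1, too close to call in 7; that count includes this pair.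

In the case of one more pair from this class, no correction is applied: the difference in electronic energy is taken over in free energy, and eight times out of ten that misses by 1.6 kcal/mol or less; the lower member stays the lower in 79 of 87 pairs that can be ranked; the 0.7 kcal/mol of a difference compares with 15.4 kcal/mol for a reaction energy on its own: at least double; the 1.6 kcal/mol reflects how the differences scatter, not how accurate the harmonic treatment is.

In this pair the difference changes by 0.3 kcal/mol, within the rule's 1.6 kcal/mol; the 3-fluorophenyl member stays the lower member, in electronic energy and in free energy.

How often such an estimate holds was counted on some computed cases of the class; for further cases it may hold less often.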